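`O=[C:9]1[C@@H]([CH3:6])C=C[NH:2]1`

A: Four bonds are at stake. C6-C9 forms and N2-H6 forms; C6-H6 breaks and N2-C9 breaks. The reactant is `O=[C:9]1[C@@H]([CH3:6])C=C[NH:2]1`, the product `O=[C:9]1[C@H](/C=C\[NH2:2])[CH2:6]1`.

B: Let me read the drawing. The reactant is a five-membered ring that holds the nitrogen N2 and the carbonyl carbon C9 side by side. The methyl carbon C6 hangs on the ring carbon next to C9.

A: Yes. H6 is one of the methyl hydrogens. In the product it sits on N2, which has become a free amino group at the end of an open alkene chain. C6, its ring carbon and C9 now make a three-membered ring that keeps the carbonyl oxygen.

B: So the large ring opens and a small ring closes in the same step. Which atoms take part at the saddle point?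

A: The reacting atoms C6, H6, N2 and C9 form a ring of four atoms there.

B: Then my questions. Where on the path does the transition state lie? How high is it? Does the hydrogen transfer go along with the change at the carbonyl carbon, or do the two pairs of bonds change one after the other?

A: Two conventions are needed for that. By bond order is meant the Wiberg bond order in the IAO basis, by charge the IAO charge. And what follows is electronic energy at B3LYP-D3(BJ)/def2-SVP in the gas phase wherever nothing else is named, with each barrier counted from the minimum at the reactant end of the path.

B: Go to the top of the path. I want to know where H6 stands between C6 and N2, and what holds C9.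

A: In the calculation, at 34% of the stretch of the path in which the bonds change the electronic energy at B3LYP-D3(BJ)/def2-SVP in the gas phase is 96.7 kcal/mol above the minimum at the reactant end of the path, with C6-C9 at 2.06 Å (bond order 0.32), N2-H6 at 1.11 Å (0.64), C6-H6 at 1.85 Å (0.19), N2-C9 at 1.69 Å (0.64).

B: That is the saddle point itself?

A: It is, and the climb to it comes out as a barrier of 96.7 kcal/mol in electronic energy above the minimum at the reactant end of the path at B3LYP-D3(BJ)/def2-SVP in the gas phase. A single point on the same geometry yields a barrier of 95.5 kcal/mol in electronic energy above the minimum at the reactant end of the path at ωB97M-V/def2-TZVP//B3LYP-D3(BJ)/def2-SVP in the gas phase.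

B: Now the product side. The thing to look at there is C9: what is its tie to the new ring partner C6, and what is left of its tie to N2?

A: Further on, at 76% of the stretch of the path in which the bonds change the electronic energy at B3LYP-D3(BJ)/def2-SVP in the gas phase is 70.5 kcal/mol above the minimum at the reactant end of the path, with C6-C9 at 1.56 Å (bond order 0.90), N2-H6 at 1.02 Å (0.90), C6-H6 at 2.59 Å (0.00), N2-C9 at 1.90 Å (0.39).

B: That leaves the sequence. Take the two bonds at C6, the one to hydrogen and the one to the carbonyl carbon. How do they stand to each other over the whole course?

A: The computed bond orders settle this pair: along the path C6-C9 lags behind C6-H6.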